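`c1(ccccc1/C=[N:5]/[n:6]1[c:4](-[c:8]2[cH:3]ccc3cccc[c:2]23)[n:1][nH]c1=S)C(O)=O`
`CC(c1c(c(C(C)C)ccc1)NC(=O)[NH:13][c:15]1[n:12](-[c:11]2[n:9]ccc[c:16]2Cl)[c:10]2c(n1)cccc2)C`
`C1CC1NC(=O)c1cc(Nc2c3[c:18]([n:23]([n:17]c3)-[c:22]3[c:19](ccc[cH:21]3)Cl)[cH:24]nn2)c(Cl)cc1`

A triazole ring and a naphthalene are joined by a single bond, C4-C8, in the first molecule, compound P: `c1(ccccc1/C=[N:5]/[n:6]1[c:4](-[c:8]2[cH:3]ccc3cccc[c:2]23)[n:1][nH]c1=S)C(O)=O`. A thione sits on the triazole, and an imine chain runs out from the ring to a benzoic acid. The source of both energies and geometries is OrbMol v2, a neural network potential. Around C4-C8 of compound P, N6 bears a nitrogen substituent, N1 is bare, C2 belongs to a fused ring and C3 bears a hydrogen. In the flat form of compound P N6 lines up with C3, and N1 with C2.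

In the second molecule, compound Q, a benzimidazole and a pyridine are joined through the ring nitrogen N12 to the pyridine carbon C11: `CC(c1c(c(C(C)C)ccc1)NC(=O)[NH:13][c:15]1[n:12](-[c:11]2[n:9]ccc[c:16]2Cl)[c:10]2c(n1)cccc2)C`. The arm on the benzimidazole is a urea, and its outer nitrogen carries a phenyl ring with an isopropyl group on each side of the attachment. Around N12-C11 of compound Q, C16 bears a chlorine, N9 is bare, C15 bears a nitrogen substituent and C10 belongs to a fused ring. In the flat form of compound Q C15 lines up with N9, and C10 with C16.

The third molecule, compound R, has a pyrazole fused to a pyridazine, and the pyrazole nitrogen N23 is joined to C22 of a chlorophenyl ring: `C1CC1NC(=O)c1cc(Nc2c3[c:18]([n:23]([n:17]c3)-[c:22]3[c:19](ccc[cH:21]3)Cl)[cH:24]nn2)c(Cl)cc1`. The pyridazine carries an amino link out to a chlorinated benzene ring with a cyclopropyl amide on it. Next to the axis of compound R, C19 bears a chlorine, C21 bears a hydrogen, C18 belongs to a fused ring and N17 is bare. In the flat form of compound R C18 lines up with C21, and N17 with C19.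

In each the step is a turn around the bond between two aromatic rings, through the plane. How do the barriers rank across these molecules? Let us take the climbs in the order of the drawings. The zero is the first minimum, in gas-phase electronic energy. The step takes a climb of 4.2 kcal/mol to the saddle point for compound P. One starting conformer of each molecule was followed. At the top the twist of one ring against the other of compound P comes to 2°; it is about 50° at the outset and about 55° at the finish. On the edge where N6 of compound P faces C3, the closest contact at the top is N5···H3 at 2.08 Å. The end minus the start of compound P is 0.4 kcal/mol, too little to call one the lower. The potential aims to copy ωB97M-V with def2-TZVPD.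

Then comes a 17.7 kcal/mol barrier for compound Q. The angle between the two ring planes of compound Q is about 50° at the outset, 14° at the top and about 60° at the finish. Here H13 is the hydrogen on the urea nitrogen N13, and N9 is the pyridine nitrogen. The contact H13···N9 of compound Q goes from 2.2 Å at the outset to 1.9 Å at the top and to 3.0 Å at the finish. N13-C15 of compound Q turns as well on the way. The step of compound Q ends 1.1 kcal/mol above its start. One transition state was located per molecule, and more may exist.

Last we reach a climb of 11.2 kcal/mol to the saddle point for compound R. At the top the twist of one ring against the other of compound R comes to 1°; it is about 65° at the outset and about 70° at the finish. On the edge where C18 of compound R faces C21, the closest contact at the top is H24···H21 at 1.73 Å. The second minimum of compound R sits 1.0 kcal/mol above the first. The molecules differ in more than the groups next to the axis. Set the urea arm, the imine chain and the cyclopropyl amide side by side on the page, and keep them in view when reading the order. Ranked by rising barrier: compound P, compound R, compound Q.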